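`[H]/N=[CH:1]/[CH2:6]C.[H]/[N:5]=[CH:3]/CO`

What sits on the atoms that must react? C1 is an imine carbon that carries an ethyl group through the methylene carbon C6, and its double bond goes to a nitrogen bearing one hydrogen. C3 is the imine carbon of the other molecule: it bears a hydroxymethyl group, and its double bond goes to N5, which carries one hydrogen. The reaction as drawn is `[H]/N=[CH:1]/[CH2:6]C.[H]/[N:5]=[CH:3]/CO>>[H]/N=[CH:1]\[NH:5][CH:3](CO)[CH2:6]C`. Read it bond by bond: C3-C6 forms, N5-C1 forms, C6-C1 breaks, and C3-N5 drops to a single bond. So the ethyl group leaves C1 for C3, and N5 takes its place on C1. The reacting atoms C1, N5, C3 and C6 form a ring of four atoms at the transition state.

What would one guess from the drawing alone? The forecaster reasoned that a strong carbon-carbon bond would have to be cleaved at a neutral, unactivated centre, with only a weak nucleophile to drive it. Neither molecule should make C3 strongly electrophilic, and the ethyl group should be a poor migrating group. A four-centre shift of this kind should therefore be electronically disfavoured, with a very high barrier. The forecaster expected the softer event to lead: the lone pair of N5 should approach C1, and only then should C6-C1 lengthen. That would make the path asynchronous, in two stages through one saddle. The forecaster reasoned that the carbon-carbon cleavage would carry the energy cost and would not yet be far along at the top, and that the transition state should sit near the middle of the path.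

Trust nothing until its terms are plain: energies are given in electronic energy at B3LYP-D3(BJ)/def2-SVP in the gas phase, unless something else is named, and a barrier is counted from the complex of the two partners. The charges are IAO charges and the bond orders are of Wiberg's kind, in the IAO basis.

Take C3-C6, N5-C1 and C6-C1: where do they stand near the start? 2% into the stretch of the path in which the bonds change, the electronic energy at B3LYP-D3(BJ)/def2-SVP in the gas phase stands at 28.9 kcal/mol above the complex of the two partners; C3-C6 is 2.59 Å long (bond order 0.01), N5-C1 is 2.09 Å long (0.15), C6-C1 is 1.53 Å long (0.99).

Where does the saddle sit? The transition state comes at 46% of the stretch of the path in which the bonds change. The blind forecast that the transition state would be central holds: judged by how far the bond changes have come at the transition state, 46% on average (under 40% early, over 60% late), the transition state is central; the per cent of the stretch says where it lies on the way, which is another measure.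

How high is this saddle? One answer is a barrier in electronic energy above the complex of the two partners at ωB97M-V/def2-TZVP//B3LYP-D3(BJ)/def2-SVP in the gas phase that comes to 89.1 kcal/mol. The path's own answer is a barrier in electronic energy above the complex of the two partners at B3LYP-D3(BJ)/def2-SVP in the gas phase that comes to 84.6 kcal/mol. The blind forecast of 50.0 kcal/mol for the barrier in electronic energy above the complex of the two partners at B3LYP-D3(BJ)/def2-SVP in the gas phase lies 34.6 kcal/mol under the calculated value.

Which changes sooner, N5-C1 or C6-C1? The blind forecast that N5-C1 would change before C6-C1 along the path holds: along the path N5-C1 changes before C6-C1. And N5-C1 against C3-C6? Along the path N5-C1 changes before C3-C6.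

Where does each bond reach its midpoint? N5-C1 reaches half of its change at 33% of the stretch of the path in which the bonds change; C6-C1 reaches half of its change at 48% of that stretch; C3-C6 reaches half of its change at 55% of that stretch.

Do the bonds move in two bursts or in one? The blind forecast that the path would run in two stages does not hold: along the path the bonds change in one stage.

And C6-C1, with C3-C6 beside it: where do they stand further along? 75% into the stretch of the path in which the bonds change, the electronic energy at B3LYP-D3(BJ)/def2-SVP in the gas phase stands at 47.1 kcal/mol above the complex of the two partners; C3-C6 is 2.06 Å long (bond order 0.80), N5-C1 is 1.44 Å long (1.01), C6-C1 is 2.27 Å long (0.07).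

The point at 75% of that stretch is not the path's end: its energy stands 69.6 kcal/mol above the minimum at the product end of the path. The calculation gives a reaction energy of -22.5 kcal/mol in electronic energy between the minima at the two ends of the path at B3LYP-D3(BJ)/def2-SVP in the gas phase.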